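Note to self, drawing first: `CC(C)(C)[S@@:4](=[O:8])[S:1][CH2:3]c1ccccc1F>>CC(C)(C)[S:4][OH:8].Fc1ccccc1[CH:3]=[S:1]`. Around the reacting atoms there is a tert-butyl group on S4 and an ortho-fluorophenyl ring on C3.

The step drawn here, read from left to right, is a syn elimination of a thiosulfinate over five centres, giving a thiocarbonyl compound and a sulfenic acid.

Reactant, `CC(C)(C)[S@@:4](=[O:8])[S:1][CH2:3]c1ccccc1F`: S4 carries the tert-butyl group, O8 and S1, with O8 drawn doubly bonded, and S4 is drawn with a defined configuration. S1 has two neighbours, S4 and C3. C3 is a methylene carbon: its four partners are S1, the phenyl ring, H3 and a second hydrogen. The fluorine stands on the ring carbon next to the one that bears C3.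

The product side has two molecules. `CC(C)(C)[S:4][OH:8]` is the sulfenic acid: S4 stands between the tert-butyl carbon and O8, the former H3 is on O8, and no configuration is drawn at S4. `Fc1ccccc1[CH:3]=[S:1]` is the thiocarbonyl compound: C3 stands between the phenyl ring and S1 and has one hydrogen left.

Bond by bond, H3-O8 is the one new bond. C3-H3 breaks, and S1-S4 breaks, which is the cut that gives two molecules from one. H3 passes from C3 to O8. S4-O8 drops to a single bond, and C3-S1 rises to a double bond. At the transition state the reacting atoms C3, H3, O8, S4 and S1 form a ring of five. No formal charge is drawn on any atom on either side.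

All energies are electronic energies in the gas phase; the two levels differ in how the energy is computed, not in the structures: the geometries are those of B3LYP-D3(BJ)/def2-SVP; a reaction energy is the difference between the separate, relaxed molecules of the two sides. From B3LYP/def2-SVP to B3LYP-D3(BJ)/def2-SVP this step's reaction energy goes from 5.9 kcal/mol to 14.7 kcal/mol; that is a shift of +8.8 kcal/mol. In this class, with 96 steps counted, the shift has its median at +7.7 kcal/mol; +6.2 kcal/mol to +8.9 kcal/mol holds eight of ten; this step, one of those counted, lies inside that span. As to a further step of the class, its reaction energy at B3LYP/def2-SVP plus 7.7 kcal/mol stands for the one at B3LYP-D3(BJ)/def2-SVP, allowing 1.5 kcal/mol, as far as that span reaches from the median; that margin is on the change of level alone. This step by the rule: 5.9 kcal/mol plus 7.7 kcal/mol comes to 13.6 kcal/mol; the calculation at B3LYP-D3(BJ)/def2-SVP has 14.7 kcal/mol; the difference, 1.1 kcal/mol, is inside the margin; taken over unchanged, the value at B3LYP/def2-SVP would lie 8.8 kcal/mol from the one at B3LYP-D3(BJ)/def2-SVP.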